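In `C[C:5]1=[CH:10][CH2:11][C:6](c2ccccc2Cl)=[CH:4][CH2:7]1>>C[c:5]1[cH:10][cH:11][c:6](-c2ccccc2Cl)[cH:4][cH:7]1.[H][H]`, H11-H7 has to be made, and H11-C11 and C7-H7 have to be broken. The step drawn here, read from left to right, is a loss of dihydrogen from a cyclohexa-1,4-diene to an arene.

The reactant is a six-membered carbon ring whose atoms run C5, C10, C11, C6, C4, C7 and back to C5. As drawn, its two double bonds are C10-C5 and C4-C6, and C11 and C7 are its two methylene carbons. Each of these carries one of the departing hydrogens, H11 on C11 and H7 on C7, along with a second hydrogen that stays in place. Two ring atoms, C10 and C5, lie between C11 and C7 on one side, and C6 and C4 lie between them on the other, so the two methylene carbons stand opposite each other in the ring. C5 carries a methyl group and C6 a phenyl ring with a chlorine atom on the carbon next to its point of attachment, while C10 and C4 each carry a single hydrogen. No bond of the methyl group or of the chlorine-bearing phenyl ring is among those that change.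

H11 and H7 leave two different carbons and end up bonded to each other in dihydrogen, the second product. C11-C10, C11-C6, C5-C7 and C7-C4 gain double-bond character, and C10-C5 and C4-C6 cease to be localised double bonds. What is new in the main product is a benzene ring, in which C11 and C7 each bear one hydrogen.

Gas phase, electronic energies, barriers from the reactant at its lowest located minimum; the geometries come from B3LYP-D3(BJ)/def2-SVP. This step's barrier is 50.9 kcal/mol at M06-2X/def2-TZVP and 50.4 kcal/mol at ωB97M-V/def2-TZVP: it moves by -0.5 kcal/mol. Among the 73 steps of its class computed alike the median move is -0.7 kcal/mol; between -0.9 kcal/mol and -0.4 kcal/mol lie eight of ten: this step lies inside that span. Add the class's median to a barrier at M06-2X/def2-TZVP: in eight of ten or more of these steps the sum lay within 0.3 kcal/mol of the barrier at ωB97M-V/def2-TZVP; on a next step of the class allow for as much. For this step the sum is 50.2 kcal/mol and the barrier at ωB97M-V/def2-TZVP 50.4 kcal/mol: 0.2 kcal/mol apart, within the allowance.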